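How high is the barrier of this step, and does the number depend on how it is counted?

Take it slowly, and begin with the drawing: `Fc1cccc([N:2]=[N+:7]=[N-:8])c1.C[C:4](C)=[CH:3][N+](=O)[O-]>>C[C:4]1(C)[N:2](c2cccc(F)c2)[N:7]=[N:8][C@H:3]1[N+](=O)[O-]`. On the left, N2 is the azide nitrogen that carries the aryl ring, and that ring has a fluorine at a meta position. N8 is the terminal nitrogen of the azide, and N7 stands between N2 and N8. In the alkene, C4 carries two methyl groups, while C3 carries the nitro group and one hydrogen. On the right, N2-C4 and N8-C3 are new bonds, and C4-C3 and N2-N7 each drop to a single bond. The product holds a five-membered ring. As drawn, from left to right, this step is a 1,3-dipolar cycloaddition of an azide to an alkene.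

From these structures the forecaster reasoned that the nitro group would make the alkene electron-poor. It expected the filled orbital of the azide to meet the empty orbital of the alkene. The forecaster judged that the fluorine should nudge the barrier up a little. The two methyl groups on C4 should also make the approach of N2 harder. For the overall energy, the forecaster argued that trading two pi bonds for two sigma bonds should release energy. It reasoned that lost conjugation at the aryl group and at the nitro group should hold that release back, and that the new quaternary carbon should do so as well.

Now for the height itself, and first the convention: unless the sentence names something else, read every energy as electronic energy at ωB97M-V/def2-TZVP on geometries from B3LYP-D3(BJ)/def2-SVP in the gas phase and every barrier as measured from the separated molecules. With that settled, the calculation gives an 18.6 kcal/mol barrier at ωB97M-V/def2-TZVP//B3LYP-D3(BJ)/def2-SVP in the gas phase, in electronic energy, above the separated molecules. The blind forecast of 22.0 kcal/mol for the barrier in electronic energy above the separated molecules at ωB97M-V/def2-TZVP//B3LYP-D3(BJ)/def2-SVP in the gas phase was 3.4 kcal/mol too high.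

Next comes the starting point of the count. Move the zero, and the saddle point carries a 26.4 kcal/mol barrier at ωB97M-V/def2-TZVP//B3LYP-D3(BJ)/def2-SVP in the gas phase, in electronic energy, above the complex of the two partners. One more view of the two zeros comes from the method used for the geometries. Counted from the complex of the two partners the barrier in electronic energy at B3LYP-D3(BJ)/def2-SVP in the gas phase is 10.1 kcal/mol higher than counted from the separated molecules. The depth of the complex is no sharp number here: in a double-zeta basis close partners borrow each other's basis functions, and that lowers both the complex and the transition state by a few kcal/mol against the separated molecules.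

Now leave the zero alone and change the method on fixed structures. Keeping the structures of the saddle point and of the minima on both sides as B3LYP-D3(BJ)/def2-SVP gave them, the barrier in electronic energy above the separated molecules in the gas phase is 13.5 kcal/mol at B3LYP-D3(BJ)/def2-SVP, 17.1 kcal/mol at PBE0-D3(BJ)/def2-TZVP, 17.6 kcal/mol at ωB97X-D/6-311+G(d,p) and 18.6 kcal/mol at ωB97M-V/def2-TZVP. Each of those values can also be read as a shift from the first one. Set against B3LYP-D3(BJ)/def2-SVP, PBE0-D3(BJ)/def2-TZVP//B3LYP-D3(BJ)/def2-SVP raises the barrier, counted from the separated molecules, by 3.6 kcal/mol; both barriers are in electronic energy in the gas phase. Likewise, set against B3LYP-D3(BJ)/def2-SVP, ωB97X-D/6-311+G(d,p)//B3LYP-D3(BJ)/def2-SVP raises the barrier, counted from the separated molecules, by 4.1 kcal/mol; both barriers are in electronic energy in the gas phase.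

Last, look at where the step leads. The path ends with a reaction energy of -18.6 kcal/mol at ωB97M-V/def2-TZVP//B3LYP-D3(BJ)/def2-SVP in the gas phase, in electronic energy, between the minima at the two ends of the path. The step also shows a reaction energy of -12.4 kcal/mol at B3LYP-D3(BJ)/def2-SVP in the gas phase, in electronic energy, between the minima at the two ends of the path. The calculation adds a reaction energy of -26.4 kcal/mol at ωB97M-V/def2-TZVP//B3LYP-D3(BJ)/def2-SVP in the gas phase, in electronic energy, between the separate, relaxed molecules of the two sides. The blind forecast of -24.0 kcal/mol for the reaction energy in electronic energy between the separate, relaxed molecules of the two sides at ωB97M-V/def2-TZVP//B3LYP-D3(BJ)/def2-SVP in the gas phase was 2.4 kcal/mol too high.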